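Begin with what you can read off the drawing, `C[C:1](C(=[OH+])/[CH:9]=[CH:7]/Cl)=[CH2:8]>>C[C+:1]1C(O)=[CH:9][C@H:7](Cl)[CH2:8]1`. What sits on the reacting atoms? C1 carries a methyl group and a double bond to the methylene end, C8. C1 is also joined to a central carbon, which carries the oxygen, drawn with a hydrogen and the formal positive charge. On the other side of that central carbon stands C9, doubly bonded to C7, and C7 carries the chlorine.

Which bonds change? C8-C7 forms. C8-C1 drops to a single bond, and C9-C7 drops to a single bond. The central carbon's bond to C9 rises to a double bond, and its bond to the oxygen drops to a single bond. The product contains a five-membered ring, and its formal positive charge stands on C1, with a hydroxyl group on the neighbouring ring carbon. As drawn, from left to right, this step is a Nazarov cyclisation.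

Now you can put the questions. How high is the barrier of this step? And when someone quotes that barrier, which kind of energy do they mean, and counted from where?

Fix the convention before you quote anything: unless something else is named, an energy here is an electronic energy at ωB97M-V/def2-TZVP on geometries from B3LYP-D3(BJ)/def2-SVP in the gas phase, and a barrier is counted from the reactant at its lowest located minimum. On that footing, the calculation gives a barrier in electronic energy above the reactant at its lowest located minimum at ωB97M-V/def2-TZVP//B3LYP-D3(BJ)/def2-SVP in the gas phase that comes to 17.4 kcal/mol.

What comes next? Zero-point energy is the energy that the vibrations of a molecule keep even in their lowest state. Count it in and you reach a barrier in electronic energy with zero-point energy above the reactant at its lowest located minimum at ωB97M-V/def2-TZVP//B3LYP-D3(BJ)/def2-SVP in the gas phase that comes to 16.5 kcal/mol. Going from electronic energy to electronic energy with zero-point energy at B3LYP-D3(BJ)/def2-SVP in the gas phase moves the barrier, counted from the reactant at its lowest located minimum, by 0.9 kcal/mol, which counts as about the same.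

And enthalpy? Here you find a barrier in enthalpy above the reactant at its lowest located minimum at ωB97M-V/def2-TZVP//B3LYP-D3(BJ)/def2-SVP in the gas phase that comes to 15.9 kcal/mol. Going from electronic energy to enthalpy at B3LYP-D3(BJ)/def2-SVP in the gas phase lowers the barrier, counted from the reactant at its lowest located minimum, by 1.5 kcal/mol.

Turn to free energy, and the calculation has a barrier in free energy (harmonic, 1 atm) above the reactant at its lowest located minimum at ωB97M-V/def2-TZVP//B3LYP-D3(BJ)/def2-SVP in the gas phase that comes to 17.6 kcal/mol. Change the treatment of the low modes and you arrive at a barrier in free energy (low modes after Grimme, 1 atm) above the reactant at its lowest located minimum at ωB97M-V/def2-TZVP//B3LYP-D3(BJ)/def2-SVP in the gas phase that comes to 17.2 kcal/mol. What about the standard state? Switch it and you have a barrier in free energy (harmonic, 1 M) above the reactant at its lowest located minimum at ωB97M-V/def2-TZVP//B3LYP-D3(BJ)/def2-SVP in the gas phase that comes to 17.6 kcal/mol, then a barrier in free energy (low modes after Grimme, 1 M) above the reactant at its lowest located minimum at ωB97M-V/def2-TZVP//B3LYP-D3(BJ)/def2-SVP in the gas phase that comes to 17.2 kcal/mol.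

Where does the count start? Each of these barriers starts from the reactant at its lowest located minimum. The minimum at the reactant end of the path is a starting point of its own, and from there you get a barrier in electronic energy above the minimum at the reactant end of the path at ωB97M-V/def2-TZVP//B3LYP-D3(BJ)/def2-SVP in the gas phase that comes to 15.3 kcal/mol.

Where does the step lead? The step has a reaction energy in electronic energy between the minima at the two ends of the path at ωB97M-V/def2-TZVP//B3LYP-D3(BJ)/def2-SVP in the gas phase that comes to -7.0 kcal/mol. You also get a reaction energy in electronic energy between the minima at the two ends of the path at B3LYP-D3(BJ)/def2-SVP in the gas phase that comes to -4.3 kcal/mol.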